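Groups on the reacting atoms, read off the drawing: `C/[N:9]=[CH:1]/[CH:3]=[C:5](/c1cccc(C#N)c1)[O:4][C:2](C)=O` has an acetyl group on O4, whose carbonyl carbon C2 also bears a methyl group and a carbonyl oxygen. O4 sits on C5, which also carries a benzene ring with a cyano group meta to C5. N9 carries a methyl group and is double-bonded to C1. The product is `C[N:9](/[CH:1]=[CH:3]\[C:5](c1cccc(C#N)c1)=[O:4])[C:2](C)=O`. As drawn, from left to right, this step is a 1,5-shift of an acyl group from oxygen to nitrogen.

The reactant is an enol ester with an imine attached: C3 and C5 share the double bond, and C3 is joined by a single bond to C1, the imine carbon. C1 and C3 each carry one hydrogen. Across the C3-C5 double bond, O4 and C1 are drawn cis. The chain O4, C5, C3, C1, N9 links the two heteroatoms, with C2 attached at the oxygen end. The product is an enamide and an aryl ketone in one molecule: N9 carries the methyl group, the acetyl group and C1, and C5 is a ketone carbon bearing the aryl ring. N9-C2 forms and O4-C2 breaks. C5-O4 rises to a double bond, and C3-C5 drops to a single bond. C1-C3 rises to a double bond, and N9-C1 drops to a single bond. Across the new C1-C3 double bond, N9 and C5 are drawn cis.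

Each barrier stands above the reactant at its lowest located minimum; the barriers told here are electronic energies, all at B3LYP-D3(BJ)/def2-SVP; the structures are the gas-phase ones throughout, and a solvent model is laid on them in single-point calculations. This step's barrier stands at 7.4 kcal/mol in the gas phase and at 6.7 kcal/mol in a conductor-like polarizable continuum model of acetonitrile, and the shift is -0.7 kcal/mol. Taking the 155 counted steps of the class together, the same change of medium shifts the barrier by -1.8 kcal/mol in the median, and by -2.9 kcal/mol to -0.5 kcal/mol in eight of ten; this step is one of the counted; it lies within that span. If a further step of this class is in question, take 1.8 kcal/mol off the value in the gas phase, and the result estimates that step's barrier in the conductor-like model of acetonitrile; the margin that goes with the estimate is 1.3 kcal/mol, the farthest that the span runs from its median; such a margin leaves the continuum model's own error aside; the margin of this class is larger than half of its median shift (1.3 kcal/mol against 1.8 kcal/mol): in eight of ten counted steps the barrier shifts the same way, by -2.9 kcal/mol at one end and -0.5 kcal/mol at the other. With this step's own numbers the rule reads 7.4 kcal/mol less 1.8 kcal/mol, or 5.6 kcal/mol, and the calculation in the conductor-like model of acetonitrile has 6.7 kcal/mol; the gap, 1.1 kcal/mol, lies inside the margin; the barrier in the gas phase, left as it is, lies 0.7 kcal/mol from the value computed in the conductor-like model of acetonitrile: nearer than the rule's estimate.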